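I start with the drawing. The methylthio member is `O=c1o[cH:6][cH:8][cH:7][c:4]1F.CS[C:2]#[C:3]C>>CS[C:2]1=[C:3](C)[C@:4]2(F)C(=O)O[C@H:6]1[CH:8]=[CH:7]2`. The ring partner is `O=c1o[cH:6][cH:8][cH:7][c:4]1F`. Fluorine sits on C4, next to the ring carbonyl. C6 carries one hydrogen and is bonded to the ring oxygen. The alkyne here is `C[C:3]#[C:2]SC`, with methyl on C3 and methylthio on C2. Two bonds form: C4-C3 and C6-C2. The phenyl member carries `C[C:3]#[C:2]c1ccccc1` as its alkyne, with phenyl on C2. That is the one change. It sits on C2 itself, an atom that gains a bond.

The forecaster reasoned that the carbonyl and the fluorine would pull density out of the diene. It thought such a diene would want a partner that pushes electrons toward it. The forecaster expected the methylthio group to be a strong donor through its lone pairs. It argued that sulfur would polarize the triple bond and make C3 electron rich. It thought the phenyl group would be a weaker donor. It expected phenyl conjugation to be partly lost as C2 became trigonal. The forecaster concluded that the methylthio member would have the lower barrier, and it guessed a size for the gap.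

Energies are given in electronic energy at ωB97M-V/def2-TZVP//B3LYP-D3(BJ)/def2-SVP in the gas phase, unless something else is named, and a barrier is counted from the separated molecules. The blind forecast that the methylthio member would have the lower barrier holds: the barrier in electronic energy above the separated molecules at ωB97M-V/def2-TZVP//B3LYP-D3(BJ)/def2-SVP in the gas phase for the methylthio member, 19.3 kcal/mol, is lower than that for the phenyl member, 21.5 kcal/mol. On the size of the gap, the blind forecast of 3.0 kcal/mol for the gap by which the methylthio member would lie below the other, both barriers taken in electronic energy above the separated molecules at ωB97M-V/def2-TZVP//B3LYP-D3(BJ)/def2-SVP in the gas phase, came out 0.8 kcal/mol too large, which counts as a hit. For the group on C2, I commit to the calculation's figure: the barrier in electronic energy above the separated molecules at ωB97M-V/def2-TZVP//B3LYP-D3(BJ)/def2-SVP in the gas phase of the methylthio member lies 2.2 kcal/mol below that of the phenyl member.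

Now I go to the transition states. The bond orders are of Wiberg's kind, in the IAO basis, at B3LYP-D3(BJ)/def2-SVP. The group sits on C2. The bond I ask about is C6-C2. Its partner is C4-C3. I take the two members side by side: the two members are about the same in the mean share of their change in bond order that the two forming bonds have made, the share of its change in bond order that C4-C3 has made and the share of its change in bond order that C6-C2 has made, all at the transition state. Now the phenyl member alone: C6-C2 and C4-C3 are about equally far along at the transition state of the phenyl member. How evenly do the two bonds change in each member? In the calculation, the synchronicity at the transition state of the methylthio member, 0.85, is smaller than that at the transition state of the phenyl member, 0.96. Where on the path do these saddle points sit? The transition state is early in both members.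

Next I look at where the step ends. The methylthio member ends at `CS[C:2]1=[C:3](C)[C@@:4]2(F)[CH:7]=[CH:8][C@@H:6]1OC2=O`. C7-C8 rises to a double bond there. C4-C7 and C8-C6 each drop to a single bond, and C2-C3 drops from a triple to a double bond. For the two products, the reaction energy in electronic energy between the separate, relaxed molecules of the two sides at ωB97M-V/def2-TZVP//B3LYP-D3(BJ)/def2-SVP in the gas phase for the methylthio member, -41.3 kcal/mol, is lower than that for the phenyl member, -39.7 kcal/mol.

One comparison remains, from the geometry calculations: the barrier in electronic energy above the separated molecules at B3LYP-D3(BJ)/def2-SVP in the gas phase for the phenyl member, 17.3 kcal/mol, is higher than that for the methylthio member, 14.7 kcal/mol.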